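Which bonds change in the step `C[CH:5]([C:1](O)=[O:6])[CH:4](NN)[OH:3]>>C[CH:5]=[C:1](O)[OH:6].NN[CH:4]=[O:3]`, and what barrier does the calculation give for it? The bonds that change in this step: a hydrogen-oxygen bond forms, a carbon-carbon bond breaks, a hydrogen-oxygen bond breaks, a carbon-carbon single bond becomes a double bond, a carbon-oxygen single bond becomes a double bond and a carbon-oxygen double bond becomes a single bond; the members of its class, steps that start from one molecule, drawn from two public data sets and recomputed here, share this pattern. For the class it counts which bonds change and which of them share an atom, nothing else in the molecule; no member has more than 10 non-hydrogen atoms. The reactant `C[CH:5]([C:1](=[O:6])O)[CH:4]([OH:3])NN` is an open-chain carboxylic acid, with no ring as drawn. Its acid carbon C1 bears a hydroxyl group and the carbonyl oxygen O6. C1 is bonded to C5, which carries a methyl group and one hydrogen. C5 is bonded in turn to C4, which carries one hydrogen, a hydrazinyl group and the hydroxyl oxygen O3, so C4 stands on both an oxygen and a nitrogen. The hydrogen on O3 is H3. The bond C5-C4 joins the acid part of the molecule to the part with the hydrazinyl group; C5-C4 breaks, and one molecule becomes two. H3-O3 breaks and O6-H3 forms, which puts H3 on the carbonyl oxygen of the acid. C1-C5 rises to a double bond and C1-O6 drops to a single bond, which gives `C[CH:5]=[C:1](O)[OH:6]`, an enediol with two hydroxyl groups on C1. C4-O3 rises to a double bond, which gives `NN[CH:4]=[O:3]`, formohydrazide, where a formyl group stands on the hydrazinyl group. At the saddle point the reacting atoms O3, H3, O6, C1, C5 and C4 form a ring of six atoms. The two barriers are taken from the minimum at the reactant end of the path; one level serves throughout, B3LYP-D3(BJ)/def2-SVP in the gas phase, for geometries and harmonic frequencies too; in this class one molecule passes through the saddle point. Zero-point energy is what a molecule's vibrations keep at absolute zero; a barrier takes in its change from starting point to saddle point. This step has an electronic barrier of 23.8 kcal/mol; with zero-point energy it stands at 19.4 kcal/mol: a correction of -4.4 kcal/mol. -3.7 kcal/mol is the median correction over 31 of the class's steps, and -4.4 kcal/mol to -2.2 kcal/mol holds four in five of them; the step told here lies at the lower end of that range. An estimate for a further step of the class: its electronic barrier with 3.7 kcal/mol taken off, give or take 1.5 kcal/mol; at least four counted steps in five bear that out. 23.8 kcal/mol less 3.7 kcal/mol leaves 20.1 kcal/mol; computed: 19.4 kcal/mol; the gap, 0.7 kcal/mol, lies inside the margin. This step's electronic barrier is better taken from ωB97M-V/def2-TZVP, which on the same geometries gives 31.4 kcal/mol.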